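`CC(=O)[C:4]1=[C:5](C)[CH2:6][S@@:2](=O)[O:3][CH2:1]1`

Let us start with the groups on the reacting atoms. C4 carries an acetyl group and C5 a methyl group, with a double bond between these two carbons; C6 is a methylene joined to S2, C1 is a methylene joined to O3, and S2 holds one further oxygen besides O3. The step on the board is `CC(=O)[C:4]1=[C:5](C)[CH2:6][S@@:2](=O)[O:3][CH2:1]1>>CC(=O)[C:4]([C:5](C)=[CH2:6])=[CH2:1].O=[S:2]=[O:3]`. The ring on the left has six atoms: C1, O3, S2, C6, C5 and C4. Reading across the arrow, C6-S2 breaks and C1-O3 breaks. C5-C4 drops to a single bond, C6-C5 rises to a double bond, C4-C1 rises to a double bond, and O3-S2 rises to a double bond in the sulfur dioxide that leaves.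

As drawn, from left to right, this step is a retro-hetero-Diels-Alder loss of sulfur dioxide from a sultine to a diene.

We locate the saddle point and the minima on both sides at B3LYP-D3(BJ)/def2-SVP, and every other level we discuss is a single point on those structures. At the saddle point the reacting atoms form a ring of six atoms, and the transition state is endo. How high is the barrier at the level of these geometries? What does each other level give for it, and what does the reaction energy come to at each?

Energies are given in electronic energy at B3LYP-D3(BJ)/def2-SVP in the gas phase and a barrier is counted from the reactant at its lowest located minimum, unless something else is named. For the geometry's own level the calculation gives a barrier that comes to 17.0 kcal/mol in electronic energy above the reactant at its lowest located minimum at B3LYP-D3(BJ)/def2-SVP in the gas phase. Beside it we write a 17.3 kcal/mol reaction energy in electronic energy between the separate, relaxed molecules of the two sides at B3LYP-D3(BJ)/def2-SVP in the gas phase.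

Now we keep the functional and change the basis set. Next on the board comes a barrier that comes to 16.6 kcal/mol in electronic energy above the reactant at its lowest located minimum at B3LYP-D3(BJ)/6-31G(d)//B3LYP-D3(BJ)/def2-SVP in the gas phase. With it goes a 15.7 kcal/mol reaction energy in electronic energy between the separate, relaxed molecules of the two sides at B3LYP-D3(BJ)/6-31G(d)//B3LYP-D3(BJ)/def2-SVP in the gas phase. Going from B3LYP-D3(BJ)/def2-SVP to B3LYP-D3(BJ)/6-31G(d)//B3LYP-D3(BJ)/def2-SVP, in electronic energy in the gas phase, moves the barrier, counted from the reactant at its lowest located minimum, by 0.4 kcal/mol: the two values count as about the same.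

A third basis set gives us a barrier that comes to 13.0 kcal/mol in electronic energy above the reactant at its lowest located minimum at B3LYP-D3(BJ)/def2-TZVP//B3LYP-D3(BJ)/def2-SVP in the gas phase. Beside that stands a 6.2 kcal/mol reaction energy in electronic energy between the separate, relaxed molecules of the two sides at B3LYP-D3(BJ)/def2-TZVP//B3LYP-D3(BJ)/def2-SVP in the gas phase. Going from B3LYP-D3(BJ)/def2-SVP to B3LYP-D3(BJ)/def2-TZVP//B3LYP-D3(BJ)/def2-SVP, in electronic energy in the gas phase, lowers the barrier, counted from the reactant at its lowest located minimum, by 4.0 kcal/mol.

Then we take two other functionals, both with one basis set. The calculation has a barrier that comes to 21.2 kcal/mol in electronic energy above the reactant at its lowest located minimum at ωB97M-V/def2-TZVP//B3LYP-D3(BJ)/def2-SVP in the gas phase. We pair it with a 9.6 kcal/mol reaction energy in electronic energy between the separate, relaxed molecules of the two sides at ωB97M-V/def2-TZVP//B3LYP-D3(BJ)/def2-SVP in the gas phase. Going from B3LYP-D3(BJ)/def2-SVP to ωB97M-V/def2-TZVP//B3LYP-D3(BJ)/def2-SVP, in electronic energy in the gas phase, raises the barrier, counted from the reactant at its lowest located minimum, by 4.2 kcal/mol.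

The remaining level brings a barrier that comes to 21.2 kcal/mol in electronic energy above the reactant at its lowest located minimum at ωB97X-D/def2-TZVP//B3LYP-D3(BJ)/def2-SVP in the gas phase. Its partner on the board is a 7.7 kcal/mol reaction energy in electronic energy between the separate, relaxed molecules of the two sides at ωB97X-D/def2-TZVP//B3LYP-D3(BJ)/def2-SVP in the gas phase. Going from B3LYP-D3(BJ)/def2-SVP to ωB97X-D/def2-TZVP//B3LYP-D3(BJ)/def2-SVP, in electronic energy in the gas phase, raises the barrier, counted from the reactant at its lowest located minimum, by 4.2 kcal/mol.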